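In the ketone `CC(C)(C)[C@@H:7]([C:3](C)=[O:6])[SiH3:2]`, the reacting carbon C7 carries four different groups as drawn: the silyl group at Si2, a tert-butyl group, one hydrogen and the acetyl group, whose carbonyl carbon is C3. C7 is thus a stereocentre. Silicon Si2 bears three hydrogens, and C7 is its one neighbour among the heavy atoms. C3 bears a methyl group and the carbonyl oxygen O6, and O6 has C3 as its sole neighbour. The tert-butyl group therefore stands on C7 itself, directly next to C3 and Si2, while the methyl group stands on C3, directly next to C7 and O6. The product, `CC(C)(C)/[CH:7]=[C:3](\C)[O:6][SiH3:2]`, is a silyl enol ether, drawn with a defined geometry at its carbon-carbon double bond. The step drawn here, read from left to right, is a 1,3-shift of a silyl group from carbon to oxygen.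

Laid side by side, the two structures give the bond changes. The bond Si2-C7 breaks. The bond Si2-O6 forms. C7-C3 rises to a double bond, and C3-O6 drops to a single bond. One bond thus forms and one breaks, while two bonds change their order. The silicon atom passes from one end of the three-atom chain C7, C3, O6 to the other, and C3 stands in the middle of that chain. Si2 keeps its three hydrogens and has O6 as its new heavy neighbour. C7 keeps the tert-butyl group and its hydrogen, and with C3 as its third neighbour it is a stereocentre no longer. C3 keeps the methyl group and has the same three neighbours on both sides of the arrow. O6 goes from one neighbour to two, C3 and Si2. The bonds to the hydrogens and those within the tert-butyl and methyl groups stay as drawn on both sides. In the product, the double bond C7-C3 thus carries the tert-butyl group and a hydrogen at C7, and the methyl group and the silyl-bearing oxygen at C3.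

How far a bond has come means the share that it has made of its change in Wiberg bond order between the path's two ends; energies are electronic, at B3LYP-D3(BJ)/def2-SVP, in the gas phase, counted from the minimum at the reactant end of the path. This step's barrier is 29.3 kcal/mol and its reaction energy -4.5 kcal/mol. The saddle point has Si2-O6 at 1.91 Å (bond order 0.46) and Si2-C7 at 2.25 Å (bond order 0.42). The 136 steps of its class, computed alike, have a median of 54% for how far the two forming and breaking bonds have come at the saddle point, and eight of ten lie between 52% and 55%; here it is 54% on the mean: this step lies at that median. Halved at the median of their reaction energies, -7.9 kcal/mol, these steps show a median of 53% at the saddle points of the more downhill half and of 54% in the other half: within a point of each other: in this class the two halves do not part; this step is of the less downhill half. Three classes, computed alike and ordered by their median reaction energies, each with that median and, behind it, the median of how far the bonds have come at its saddle points: a 1,3-dipolar cycloaddition of a nitrile ylide to a nitrile, 32 steps: -57.0 kcal/mol, 23%; a 1,3-dipolar cycloaddition of a diazo compound to an alkene, 675 steps: -23.3 kcal/mol, 34%; this step's class, 136 steps: -7.9 kcal/mol, 54%. On a next step of this step's class allow for 2 points to either side of the class's median: eight of ten or more of its steps lie within that. At the more reliable ωB97M-V/def2-TZVP the median reaction energy for the 1,3-dipolar cycloaddition of a diazo compound to an alkene would be about -31 kcal/mol in place of -23.3 kcal/mol.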